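Let us start with what is drawn. The diene `[CH2:9]=[CH:7][C:8](=[CH2:3])C1CC1` carries a cyclopropyl group on the inner carbon C8, and its two methylene ends are C3 and C9. The partner `[CH2:4]=[CH:2]C=O` has an aldehyde group on C2, and C4 is its free methylene end. The new bonds are C9-C2 and C3-C4, and the reacting atoms close a ring of six at an exo transition state, with the aldehyde's carbonyl group s-cis to the reacting double bond beside it. In the product `O=C[C@@H]1CC=C(C2CC2)CC1` the cyclopropyl carbon and the aldehyde carbon stand across the ring from each other.

What would one expect from that alone? The forecaster reasoned that the cyclopropyl group feeds electron density toward C3. It reasoned that the aldehyde group pulls density away from C4, so that this pairing of ends should be the matched one. It expected the exo approach to cost somewhat above the best one. For the reaction energy, the forecaster argued that two pi bonds would be traded for two sigma bonds, so that the step should run strongly toward the product.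

Now we need an energy scale: energies are given in electronic energy at ωB97M-V/def2-TZVP//B3LYP-D3(BJ)/def2-SVP in the gas phase, unless something else is named, and a barrier is counted from the separated molecules. On that scale we write down a 16.5 kcal/mol barrier in electronic energy above the separated molecules at ωB97M-V/def2-TZVP//B3LYP-D3(BJ)/def2-SVP in the gas phase. As to the height, the blind forecast of 19.0 kcal/mol for the barrier in electronic energy above the separated molecules at ωB97M-V/def2-TZVP//B3LYP-D3(BJ)/def2-SVP in the gas phase lies 2.5 kcal/mol over the calculated value. For the other side of the step we have a -46.0 kcal/mol reaction energy in electronic energy between the separate, relaxed molecules of the two sides at ωB97M-V/def2-TZVP//B3LYP-D3(BJ)/def2-SVP in the gas phase. The blind forecast of -40.0 kcal/mol for the reaction energy in electronic energy between the separate, relaxed molecules of the two sides at ωB97M-V/def2-TZVP//B3LYP-D3(BJ)/def2-SVP in the gas phase lies 6.0 kcal/mol over the calculated value.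

The same saddle point can be quoted in other kinds of energy. Zero-point energy is the vibrational energy that a molecule keeps even in its lowest vibrational state. With it included we get an 18.5 kcal/mol barrier in electronic energy with zero-point energy above the separated molecules at ωB97M-V/def2-TZVP//B3LYP-D3(BJ)/def2-SVP in the gas phase. The enthalpy comes next, with a 17.6 kcal/mol barrier in enthalpy above the separated molecules at ωB97M-V/def2-TZVP//B3LYP-D3(BJ)/def2-SVP in the gas phase. Then the free energy: going from electronic energy to free energy (harmonic, 1 atm) at B3LYP-D3(BJ)/def2-SVP in the gas phase raises the barrier, counted from the separated molecules, by 14.5 kcal/mol. On our scale that reads as a 31.0 kcal/mol barrier in free energy (harmonic, 1 atm) above the separated molecules at ωB97M-V/def2-TZVP//B3LYP-D3(BJ)/def2-SVP in the gas phase. Treating the low modes differently gives a 31.6 kcal/mol barrier in free energy (low modes after Grimme, 1 atm) above the separated molecules at ωB97M-V/def2-TZVP//B3LYP-D3(BJ)/def2-SVP in the gas phase. Changing the standard state leaves us with a 29.1 kcal/mol barrier in free energy (harmonic, 1 M) above the separated molecules at ωB97M-V/def2-TZVP//B3LYP-D3(BJ)/def2-SVP in the gas phase.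

Last, we keep the geometries and change the level: with the saddle point and the minima on both sides kept as optimised at B3LYP-D3(BJ)/def2-SVP, the barrier in electronic energy above the separated molecules in the gas phase comes to 8.8 kcal/mol at B3LYP-D3(BJ)/def2-SVP, 16.2 kcal/mol at B3LYP/6-31G(d), 12.4 kcal/mol at B3LYP-D3(BJ)/def2-TZVP, 15.1 kcal/mol at M06-2X/def2-TZVP and 16.5 kcal/mol at ωB97M-V/def2-TZVP.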